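I am looking at `C[C:1]1=[CH:6][CH2:3][O:2][S@@:7](=O)[CH2:8]1>>C[C:1]([CH:6]=[CH2:3])=[CH2:8].O=[S:7]=[O:2]`: which bonds change in this step, and what barrier does it have at two levels of theory?

Two bonds break, C8-S7 and C3-O2. C8-C1 rises to a double bond, C6-C3 rises to a double bond, O2-S7 rises to a double bond, and C1-C6 drops to a single bond.

As drawn, from left to right, this step is a retro-hetero-Diels-Alder loss of sulfur dioxide from a sultine to a diene.

Now let us walk round the reactant `C[C:1]1=[CH:6][CH2:3][O:2][S@@:7](=O)[CH2:8]1` slowly. C1 carries the methyl group and is joined by its double bond to C6, which bears one hydrogen. C6 is bonded to C3, a methylene carbon, and C3 is bonded to the ring oxygen O2. O2 is bonded to the sulfur S7, and S7 to the methylene carbon C8, which closes the six-membered ring at C1. The ring therefore holds four carbons, C1, C6, C3 and C8, with O2 and S7 side by side. S7 also bears a second oxygen, doubly bonded and outside the ring, and it is a stereocentre as drawn.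

Between atoms that are not joined in the reactant, no new bond forms: each change of order lies along a bond the ring already has. At the transition state the reacting atoms form a ring of six atoms, and its shape is exo.

What comes out is the diene `[CH2:3]=[CH:6][C:1](=[CH2:8])C`, with methylene ends at C3 and C8 and the methyl group on C1, and `O=[S:7]=[O:2]`, in which S7 bears O2 and the other oxygen and no carbon.

Geometries from B3LYP-D3(BJ)/def2-SVP; on them electronic energies in the gas phase, barriers from the reactant at its lowest located minimum.

The barrier of this step: 21.6 kcal/mol at B3LYP-D3(BJ)/def2-SVP; 26.3 kcal/mol at ωB97M-V/def2-TZVP; the move, +4.7 kcal/mol.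

That move has a median of +5.3 kcal/mol in its class (82 steps computed alike) and runs from +3.5 kcal/mol to +8.0 kcal/mol in eight of ten: this step lies inside that span.

Add the class's median to a barrier at B3LYP-D3(BJ)/def2-SVP: in eight of ten or more of these steps the sum lay within 2.7 kcal/mol of the barrier at ωB97M-V/def2-TZVP; on a next step of the class allow for as much.

This step's own sum, 26.9 kcal/mol, misses its barrier at ωB97M-V/def2-TZVP by 0.6 kcal/mol: within the allowance; with nothing added the two barriers lie 4.7 kcal/mol apart; this step is itself among the 82 steps counted.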